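`COC(=O)[C:4]1=[C:2](C(C)=O)[O:8][C:1](=[O:7])[C:3]1=[O:6]`

Before anything can be claimed about this step, the drawing has to be checked atom by atom. The reactant has a five-membered ring that holds one oxygen. C4 carries the ester group, C2 carries the acetyl group, and a double bond joins these two carbons. O8 is the ring oxygen, bonded to C2 on one side and to C1 on the other. C1 carries O7 as a carbonyl, C3 carries O6 as a carbonyl, and C1 is bonded directly to C3.

The step as drawn is `COC(=O)[C:4]1=[C:2](C(C)=O)[O:8][C:1](=[O:7])[C:3]1=[O:6]>>COC(=O)[C:4]([C:2](C(C)=O)=[O:8])=[C:3]=[O:6].[C-:1]#[O+:7]`. The step drawn here, read from left to right, is a loss of carbon monoxide from a furan-2,3-dione to an alpha-oxoketene.

What must change can be read off the two sides. O8-C1 breaks and C1-C3 breaks, so C1 leaves the ring with O7 as carbon monoxide. O8-C2 rises to a double bond, C4-C2 drops to a single bond, C3-C4 rises to a double bond, and C1-O7 rises to a triple bond. C3 keeps O6 and stands as the middle carbon of the ketene, while the ester group stays on C4 and the acetyl group stays on C2.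

The drawing leaves the real questions open. In what sequence do the two bonds go, through how many stages, and at what cost?

The forecaster reasoned that a link between two adjacent carbonyl carbons would be weak. It argued that the electrons of C1-C3 could stay on C1 as the lone pair of the leaving carbon monoxide. It thought that O8-C1 would be stiffer and would let go only once O8 had started to become a ketone oxygen on C2. The forecaster concluded that C1-C3 would stretch first and that O8-C1 would lag within the same motion. It expected a single stage through one transition state. The forecaster reasoned that a new carbonyl, a ketene and free carbon monoxide would all have to take shape before the system was stabilised. It expected a central transition state. The forecaster argued that the ester and acetyl groups would lower the barrier by conjugation, but that breaking two bonds together would still have to be paid for.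

Each of these claims needs testing, and any height needs a reference first: energies are given in electronic energy at B3LYP-D3(BJ)/def2-SVP in the gas phase, unless something else is named, and a barrier is counted from the minimum at the reactant end of the path. For the bonds, by bond order is meant the Wiberg bond order in the IAO basis.

How many stages does the path have? The blind forecast that the path would run in one stage holds: the path has a single stage.

What do O8-C1 and C1-C3 look like on the way up? In the calculation, 26% into the stretch of the path in which the bonds change, the electronic energy at B3LYP-D3(BJ)/def2-SVP in the gas phase stands at 18.8 kcal/mol above the minimum at the reactant end of the path; O8-C1 is 1.87 Å long (bond order 0.42), C1-C3 is 1.81 Å long (0.64).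

How high is the top of the path, and does that figure depend on the method? The calculation places the top at a 22.5 kcal/mol barrier in electronic energy above the minimum at the reactant end of the path at B3LYP-D3(BJ)/def2-SVP in the gas phase. A second method gives a 22.6 kcal/mol barrier in electronic energy above the minimum at the reactant end of the path at ωB97M-V/def2-TZVP//B3LYP-D3(BJ)/def2-SVP in the gas phase. The blind forecast of 32.0 kcal/mol for the barrier in electronic energy above the minimum at the reactant end of the path at B3LYP-D3(BJ)/def2-SVP in the gas phase was 9.5 kcal/mol too high.

Where on the path does the transition state lie? Two measures have to be read here, the place along the stretch and the state of the bonds. The transition state comes at 43% of the stretch of the path in which the bonds change. The blind forecast that the transition state would be central does not hold: judged by how far the bond changes have come, the transition state is late.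

That leaves the sequence, and a sceptic wants to see each bond on its own. Which of the two has moved further at the top? At the transition state, O8-C1 is further along than C1-C3. And where does each bond reach its midpoint? O8-C1 is half changed at 23% of the stretch of the path in which the bonds change, and C1-C3 is half changed at 39% of that stretch. Can a sequence be called from this? The blind forecast that C1-C3 would change before O8-C1 along the path has the numbers leaning against it: they put O8-C1 ahead, though not by enough on every measure for a firm call.

One more look is needed, beyond the top of the path: what remains of the two bonds between C1 and the ring? In the computed path, 76% into the stretch of the path in which the bonds change, the electronic energy at B3LYP-D3(BJ)/def2-SVP in the gas phase stands at 19.0 kcal/mol above the minimum at the reactant end of the path; O8-C1 is 2.38 Å long (bond order 0.09), C1-C3 is 2.51 Å long (0.10). The point at 76% of that stretch is not the path's end: its energy stands 7.6 kcal/mol above the minimum at the product end of the path. The whole path has a reaction energy of 11.4 kcal/mol in electronic energy between the minima at the two ends of the path at B3LYP-D3(BJ)/def2-SVP in the gas phase.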